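How high is the barrier in this crowded-looking biaryl, and what does the climb look like from one end to the other? We put the molecule on the board: `CC(=O)[O:3][c:10]1ccc[cH:11][c:7]1-[c:1]1[cH:4]c(C(F)(F)F)n[n:9]1-[c:8]1ccc(S(N)(=O)=O)c[cH:6]1`. Both geometries and energies stem from the neural network potential OrbMol v2. Reading from the left, we have an acetate ester on a benzene ring, and that ring joins through C7-C1 to a pyrazole ring. The pyrazole ring carries a trifluoromethyl group, and a third ring, also a benzene ring, holds a sulfonamide group opposite C8. The motion is the passage of two joined aromatic rings through one plane. Of the four atoms beside the axis, C11 bears a hydrogen, C10 bears an ester oxygen, C4 bears a hydrogen and N9 bears an aryl ring.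

The drawing leaves several things open, and we write them down as questions. How far does the axis travel between the two ends? Which atoms face each other at the top, and how near do they come? Does the angle at C7 open to make room? Does the ring on N9 stay still while the axis turns?

We take these in order. The twist about C7-C1 passes from about 50° at the outset to 1° at the top and to about 70° at the finish. The torsion C10-C7-C1-N9 measures 180° at the top. At the top C10 faces C4 and C11 faces N9. A second flat form, C10 beside N9, was left out. Where C10 passes C4, the nearest approach is O3···H4 at 2.24 Å. Where C11 passes N9, the nearest approach is H11···C8 at 2.28 Å. The angle C11-C7-C1 reads 123° at the top, against 121° at the outset and 121° at the finish. The group joined through N9-C8 turns as well. The potential imitates ωB97M-V in def2-TZVPD. Now we turn to the energies and write the scale beside the board. The zero is the starting minimum, in gas-phase electronic energy. The path from the outset takes a climb of 10.3 kcal/mol to the saddle point. The path was traced from a single starting conformer. The step ends 2.3 kcal/mol above its start, and from that end we read off a return barrier of 8.0 kcal/mol.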